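The reactant `CC(N)(N)[C:7](=[O:8])[CH2:6][OH:1]` carries a ketone carbon, C7, bonded on one side to a quaternary carbon with a methyl group and two amino groups, and on the other side to C6. C6 bears two hydrogens, one of them H6, and the hydroxyl oxygen O1, whose hydrogen is H1. In the product `CC(N)(N)[CH:7]([OH:8])[CH:6]=[O:1]` the two functions have changed places: C7 holds the former H6 and a hydroxyl group made of O8 and the former H1, and C6 is an aldehyde carbon. Four bonds to hydrogen are therefore involved. C7-H6 forms and C6-H6 breaks; O8-H1 forms and O1-H1 breaks. Between the two drawings C6-O1 rises to a double bond and C7-O8 drops to a single bond. The six reacting atoms, two carbons, two oxygens and two hydrogens, form a ring at the transition state.

What would one expect from the structures alone? The forecaster reasoned that a hydride shift between neighbouring carbons should be costly, because one bond from carbon to hydrogen would be partly broken while the new one is only partly made. It thought that the proton relay between the oxygens would help by polarising the carbonyl group, but that the barrier would stay large. The forecaster argued that the amino-bearing carbon next to C7 would donate into the carbonyl group and should make C7 a poorer hydride acceptor, but the premise is mistaken: that carbon is saturated, so its amino groups are not conjugated with the carbonyl group and instead withdraw inductively. The forecaster judged that the move of H1 toward O8 would be what prepares C7 for H6, and that motion of a proton from oxygen to oxygen should be soft. O1-H1 was therefore expected to be the more advanced bond and clearly stretched, with C7-H6 expected to be still long.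

The geometry of the saddle point comes next. The calculation gives lengths of 1.57 Å for C7-H6 and 1.05 Å for O8-H1 and 1.29 Å for C6-H6 and 1.61 Å for O1-H1 at the transition state. For the forming bond to carbon, the forecast of 1.38 Å for C7-H6 came out 0.19 Å too short. For the breaking bond to oxygen, the forecast of 1.22 Å for O1-H1 came out 0.39 Å too short.

How far has each bond come? Here by bond order is meant the Wiberg bond order in the IAO basis, by charge the IAO charge, at B3LYP-D3(BJ)/def2-SVP on the data set's geometries. For the proton pair the calculation gives this much: O1-H1 has made 79% of its change in bond order at the transition state, and O8-H1 has made 77% of its change in bond order. For the hydride pair, C6-H6 has made 42% of its change in bond order, and C7-H6 has made 32% of its change in bond order. On which of the two asked-about bonds is further along: the blind forecast that O1-H1 would be further along than C7-H6 at the transition state holds: O1-H1 is further along than C7-H6 at the transition state. The two carbon-oxygen bonds appear in the calculation as C6-O1 with a bond order of 1.36 at the transition state and C7-O8 with a bond order of 1.30. What character does the hydrogen between the carbons have? The calculation assigns a charge of 0.11 e on H6, beside a charge of 0.34 e on H1. Over the four bonds to hydrogen, on average the four forming and breaking bonds stand at 57% of their change in bond order, and in the calculation the transition state is central.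

Only the energies remain. For these, what follows is electronic energy at B3LYP-D3/TZVP in the gas phase wherever nothing else is named, with each barrier counted from the reactant as the data set optimised it on its own. The energies are the RGD1 data set's own, at B3LYP-D3/TZVP; the set assigned the saddle point to this reaction with a trained classifier and reports no path followed from it at a DFT level; bond orders and charges are ours, at B3LYP-D3(BJ)/def2-SVP on the data set's geometries. The calculation gives a 40.2 kcal/mol barrier in electronic energy at B3LYP-D3/TZVP in the gas phase (above the reactant as the data set optimised it on its own). On the height, the blind forecast of 45.0 kcal/mol for the barrier in electronic energy at B3LYP-D3/TZVP in the gas phase (above the reactant as the data set optimised it on its own) came out 4.8 kcal/mol too high. The comparison of the two sides comes out as a reaction energy of -0.4 kcal/mol in electronic energy at B3LYP-D3/TZVP in the gas phase (between the molecules of the two sides, each as the data set optimised it on its own). For the way back the calculation gives a reverse barrier of 40.6 kcal/mol in electronic energy at B3LYP-D3/TZVP in the gas phase (above the product as the data set optimised it on its own).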